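`CC(C)(C)[c:8]1[n:4][s:6][c:9](=O)[o:5]1>>CC(C)(C)[C:8]#[N+:4][S-:6].O=[C:9]=[O:5]`

`COc1ccc(-[c:8]2[n:4][s:6][c:9](=O)[o:5]2)cc1>>COc1ccc([C:8]#[N+:4][S-:6])cc1.O=[C:9]=[O:5]`

The two reactions shown share their class: either one, taken from left to right as drawn, is a loss of carbon dioxide from a 1,3,4-oxathiazol-2-one to a nitrile sulfide.

The same ring stands on the left in both reactions: a five-membered ring of carbon, nitrogen, sulfur, carbon and oxygen, with a carbonyl oxygen on one of its carbons. The atoms whose bonds change carry the same labels in the tert-butyl member and the 4-methoxyphenyl member: C8, N4, S6, C9 and O5. Each left-hand side is one molecule. Each right-hand side is two: carbon dioxide, made of C9, O5 and the carbonyl oxygen, and a nitrile sulfide, a chain of C8, N4 and S6. Two ring bonds break, C8-O5 and S6-C9, and the ring is gone. No new pair of atoms is joined on the right-hand side. C9-O5 rises to a double bond, and C8-N4 is drawn as a triple bond, with a positive formal charge on N4 and a negative one on S6. The one change from member to member is the group on C8. In the tert-butyl member, C8 carries the central carbon of a tert-butyl group; in the 4-methoxyphenyl member, it carries a benzene ring with a methoxy group at the position opposite C8. On both sides of each reaction the group stands on C8 itself, an atom whose bonds change, and the methoxy oxygen lies further off.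

Reactants and products keep the structures optimised at B3LYP-D3(BJ)/def2-SVP, where their harmonic frequencies are computed as well; the four reaction energies are computed at B3LYP-D3(BJ)/def2-SVP for the gas phase; either member's reaction energy is a difference between the separate, relaxed molecules of the two sides: right-hand side less left-hand side; reaction energies are ranked with their signs, the more negative being the lower, and not ranked at 1.0 kcal/mol or less apart; the conditions behind a free energy are an ideal gas at 1 atm for each molecule, and 298.15 K; two product molecules have more free motion than the one reactant had, and only the free energy counts that gain of entropy. In electronic energy, 16.2 kcal/mol is computed as the reaction energy of the tert-butyl member, 14.8 kcal/mol as that of the 4-methoxyphenyl member; the difference comes to 1.4 kcal/mol, and the lower value belongs to the 4-methoxyphenyl member. The reaction energies in free energy are 2.5 kcal/mol (the tert-butyl member) and 0.7 kcal/mol (the 4-methoxyphenyl member), so that the 4-methoxyphenyl member lies 1.8 kcal/mol lower. The 4-methoxyphenyl member's reaction energy less the tert-butyl member's equals the energy of an exchange on paper, in which the 4-methoxyphenyl member's reaction runs forwards and the tert-butyl member's backwards. The step from electronic energy to free energy changes the reaction energy of the tert-butyl member by -13.7 kcal/mol and that of the 4-methoxyphenyl member by -14.1 kcal/mol; the difference was -1.4 kcal/mol and becomes -1.8 kcal/mol: a change of 0.4 kcal/mol. From 157 reactions of this class 189 pairs were formed and counted: one reaction energy shifts by 14.0 kcal/mol and a pair's difference by 0.2 kcal/mol (median sizes); in eight pairs out of ten the difference changes by 0.5 kcal/mol at most; a lower member can be named in electronic energy in 50 pairs: in free energy the same member is lower in 43, the other in none, and the call is too close in 7; that count includes this pair. For one more pair from the class, the difference in electronic energy is kept as the estimate in free energy, with 0.5 kcal/mol either way covering eight cases out of ten; the ranking is kept in 43 of 50 ranked pairs; one reaction energy alone shifts by 14.0 kcal/mol in the median, at least double the 0.2 kcal/mol of a difference; agreement between the two settings is counted; the accuracy of the harmonic treatment is a separate matter. Held against that rule, this pair's difference changes by 0.4 kcal/mol, within the rule's 0.5 kcal/mol; in electronic energy as in free energy, the lower reaction energy belongs to the 4-methoxyphenyl member.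

How often such an estimate holds was counted on some computed cases of the class; for further cases it may hold less often.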